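`O[CH:3]1[O:7][C:1]1(O)[OH:8]`

Notes for later: the bonds of this step change in a ring of four atoms at the saddle point, C1, O7, C3 and O8, and the reaction as drawn is `O[CH:3]1[O:7][C:1]1(O)[OH:8]>>O[CH:3]([OH:8])[C:1](O)=[O:7]`. This step is classed by the bonds that change in it: a carbon-oxygen bond forms, two carbon-oxygen bonds break and a carbon-oxygen single bond becomes a double bond; the other members are steps that start from one molecule, taken from two public data sets and computed anew, that share this pattern. Of a structure only the changing bonds, and which of them have an atom in common, decide on membership; 10 non-hydrogen atoms is the largest member's size. The starting molecule is a three-membered ring of C1, C3 and O7, an epoxide with hydroxyl groups on both carbons. C3 carries one hydrogen and one hydroxyl group. C1 carries two hydroxyl groups, and O8 is the oxygen of one of them. O7 bears no hydrogen and is bonded only to the two ring carbons. C1-O8 breaks and C3-O8 forms, which puts O8 on the other ring carbon. C3-O7 breaks, and the epoxide ring opens. C1-O7 rises to a double bond. The product is an open chain: C1 is now a carboxylic acid carbon, with O7 as its carbonyl oxygen beside one hydroxyl group, and C3 bears two hydroxyl groups, one of them O8, along with its hydrogen. B3LYP-D3(BJ)/def2-SVP, gas phase, for energies, geometries and harmonic frequencies alike; in this class one molecule passes through the saddle point, and both barriers count from the minimum at the reactant end of the path. The energy that vibrations keep at absolute zero, the zero-point energy, differs between starting point and saddle point: that difference is added to the electronic barrier. A correction of -1.4 kcal/mol leads from this step's barrier of 37.7 kcal/mol in electronic energy to 36.3 kcal/mol with zero-point energy. -2.7 kcal/mol is the median correction over 110 of the class's steps, and -3.4 kcal/mol to -1.6 kcal/mol holds four in five of them; the step told here lies over that range. The rule to carry over: electronic barrier less 2.7 kcal/mol gives the barrier with zero-point energy, within 1.1 kcal/mol for at least four in five counted steps. For this step the median correction gives 35.0 kcal/mol, the computed barrier 36.3 kcal/mol: a gap of 1.3 kcal/mol, outside the margin.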